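Two reactions stand side by side: `O/[CH:6]=[CH:8]/O.N[CH:11]=[O:12]>>N[CH:11]1[O:12][CH:8](O)[CH:6]1O`, the first reaction, and `C[CH:5]=O.[H]/N=C\[C:3](C)=[CH2:1]>>[H]/N=C\[CH:3](C)[CH2:1][C:5](C)=O`, the second reaction. When an enediol adds across the carbonyl group of formamide, and when acetaldehyde adds across the alkene of an unsaturated imine, which of these two additions has the higher barrier, and how does the gap between them change on the way from electronic energy to free energy?

The enediol of the first reaction is a two-carbon unit. Its double bond runs between C6 and C8, and each of these carbons carries one hydroxy group and one hydrogen. Formamide, its partner, has a carbonyl group in which C11 is double-bonded to O12, and C11 also carries an amino group and a hydrogen. C11-C6 forms, and O12-C8 forms. C8-C6 drops to a single bond, and C11-O12 drops to a single bond. The product is an oxetane, a ring of four atoms that runs C11, O12, C8, C6. C11 keeps the amino group, and C6 and C8 keep their hydroxy groups. C8 is now bonded to two oxygen atoms, O12 and its hydroxy oxygen, while C11 is bonded to O12 and to the amino nitrogen. C6 stands between C11 and C8 in the ring. Neither the carbon-carbon double bond nor the carbonyl group remains in the product. The hydrogens stay where they are drawn at the start: on the hydroxy oxygens, on C6, C8 and C11, and on the amino nitrogen.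

In the second reaction, acetaldehyde bears a methyl group, a carbonyl oxygen and the hydrogen H5 on its carbonyl carbon C5. Its partner is an unsaturated imine. C3 carries the imine group and a methyl group, and it is double-bonded to the methylene end C1. C1-C5 forms, and C3-H5 forms. C5-H5 breaks. C3-C1 drops to a single bond. H5 moves from C5 to C3, and C5 is now bonded to C1. The product is an open chain with no ring in it. C5 remains a carbonyl carbon with its methyl group, now a ketone carbon. The methylene carbon C1 links it to C3, which bears the former H5, a methyl group and the imine group. The imine group stands in the product as it stands at the start. The remaining hydrogens stay on the methyl carbons, on C1, on the imine carbon and on the imine nitrogen.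

The two drawings have some features in common. Each has a carbon-carbon double bond that ends as a single bond, and each has one new carbon-carbon bond. Each also has a carbonyl group and a nitrogen at the start. They part in several places. The carbonyl group of formamide is gone at the end, and the carbonyl group of acetaldehyde is still there. One drawing ends in a ring of four atoms, the other in an open chain. Hydroxy groups appear in the first reaction alone, methyl groups in the second reaction alone, and the nitrogen is an amino nitrogen in one and an imine nitrogen in the other.

Side by side, in the second reaction a hydrogen is among the atoms whose bonds form or break, in the first reaction none is; both start from two molecules and end as one; the two are paired because their electronic barriers lie within 5.0 kcal/mol, their heavy atoms within three, they share no molecule and are not of one class. Each barrier is counted from the separated molecules; all stand at ωB97M-V/def2-TZVP on geometries from B3LYP-D3(BJ)/def2-SVP in the gas phase. A frequency calculation at B3LYP-D3(BJ)/def2-SVP gives the zero-point and thermal terms; the temperature is 298.15 K. From electronic energy to free energy, the first reaction's barrier in kcal/mol reads 48.0 (electronic energy), 50.1 (zero-point energy added), 48.7 (enthalpy), 62.7 (free energy, harmonic, 1 atm), 60.9 (free energy, low modes after Grimme, 1 M). The second reaction's barrier in kcal/mol: electronic energy 51.9; with zero-point energy 52.5; enthalpy 51.3; free energy (harmonic, 1 atm) 65.3; free energy (low modes after Grimme, 1 M) 63.5. Moving the standard state from 1 atm to 1 M lowers both free-energy barriers by 1.9 kcal/mol at 298.15 K (RT ln 24.46): in each reaction two molecules become one saddle point. The low modes' treatment after Grimme moves the first reaction's barrier by about 0.0 and the second's by about +0.2 kcal/mol in the last step, apart from the standard state.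

In electronic energy the second reaction's barrier is the higher by 3.9 kcal/mol, in free energy (low modes after Grimme, 1 M) by 2.6 kcal/mol: the gap has shrunk by 1.3 kcal/mol. Zero-point energy changes the first reaction's barrier less the second's by +1.5, the step to enthalpy by -0.2, the step to free energy by 0.0 and the last step by 0.0 kcal/mol; a plus raises the first reaction's barrier against the second's. Of the four steps zero-point energy moves the gap most; in 57 of every 100 pairs of this kind (a hydrogen at the changing bonds in one reaction alone; both from two molecules to one) chosen as this one is, computed alike, in which one step leads at all, the same step leads. With zero-point energy the second reaction's barrier changes by +0.6 and the first reaction's by +2.1 kcal/mol: the lower step is the second reaction's.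

In the second reaction C5-H5 breaks; it sits on the carbonyl carbon of acetaldehyde, beside the methyl group. Before anything changes the first reaction has seven bonds to hydrogen as drawn, the second eleven. The first reaction has seven modes above 2,500 cm-1 in the two separate molecules and seven at the saddle point; the second has eleven and ten; in both the first count equals the number of bonds to hydrogen atoms; the second reaction has one such mode fewer at its saddle point and one bond to hydrogen that breaks, C5-H5; the first reaction has none fewer and none that breaks. The first reaction's zero-point step has -0.5 from the modes above 2,500 cm-1 and +2.6 kcal/mol from all other modes together, the second's -4.3 and +4.9 kcal/mol: the part of the modes above 2,500 cm-1 is the lower in the second reaction. What the modes above 2,500 cm-1 take in the second reaction, all other modes together more than give back. In this pair, as in 67 of 100 of its kind, the lower zero-point step is that of the reaction with a hydrogen among the atoms whose bonds form or break; here every pair of the kind is counted, whichever step leads, and only the two zero-point steps are compared.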